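`Br[C:2]([CH:8]=[CH2:6])=[CH2:5].O=C1OC[CH:1]=[CH:9]1`

Two new carbon-carbon bonds have to be made: C6-C9 forms and C5-C1 forms. No bond is broken outright. The diene `Br[C:2]([CH:8]=[CH2:6])=[CH2:5]` carries bromine on C2 and offers its two methylene ends, C6 and C5. The second partner, `O=C1OC[CH:1]=[CH:9]1`, is a five-membered lactone whose ring double bond is C9-C1, with C9 next to the carbonyl carbon. As the drawn structures show, C6-C8 drops to a single bond, C2-C5 drops to a single bond and C9-C1 drops to a single bond, while C8-C2 rises to a double bond. The product `O=C1OC[C@H:1]2[CH2:5][C:2](Br)=[CH:8][CH2:6][C@@H:9]12` keeps bromine on C2, now at the double bond of a new six-membered carbocycle that shares the C1 and C9 atoms with the lactone.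

At the saddle point the reacting atoms form a ring of six atoms, and the approach is endo. This saddle point and the minima on both sides of it were optimised at B3LYP-D3(BJ)/def2-SVP in the gas phase; every other level enters as a single point on those structures. How high is the barrier, and how far does its value depend on the level that is named with it? The convention comes before any energy: barriers are counted from the separated molecules; unless something else is named they are given in electronic energy, in the gas phase, at B3LYP-D3(BJ)/def2-SVP.

The shifts are taken level by level, each from the level of the geometries. With the dispersion term left away and the other basis set in place, set against B3LYP-D3(BJ)/def2-SVP, B3LYP/6-31G(d)//B3LYP-D3(BJ)/def2-SVP raises the barrier, counted from the separated molecules, by 10.3 kcal/mol, both in electronic energy in the gas phase. With the dispersion term kept, set against B3LYP-D3(BJ)/def2-SVP, B3LYP-D3(BJ)/6-31G(d)//B3LYP-D3(BJ)/def2-SVP moves the barrier, counted from the separated molecules, by 0.2 kcal/mol, which counts as about the same, both in electronic energy in the gas phase. For the triple-zeta basis set, set against B3LYP-D3(BJ)/def2-SVP, B3LYP-D3(BJ)/def2-TZVP//B3LYP-D3(BJ)/def2-SVP raises the barrier, counted from the separated molecules, by 4.3 kcal/mol, both in electronic energy in the gas phase. Next come the two levels with the other functional. Set against B3LYP-D3(BJ)/def2-SVP, M06-2X/6-31G(d)//B3LYP-D3(BJ)/def2-SVP raises the barrier, counted from the separated molecules, by 2.8 kcal/mol, both in electronic energy in the gas phase. Finally, set against B3LYP-D3(BJ)/def2-SVP, M06-2X/def2-TZVP//B3LYP-D3(BJ)/def2-SVP raises the barrier, counted from the separated molecules, by 6.6 kcal/mol, both in electronic energy in the gas phase.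

What, then, are the barriers themselves? In the calculation, the barrier in electronic energy above the separated molecules in the gas phase, always with the saddle point and the minima on both sides as optimised at B3LYP-D3(BJ)/def2-SVP, comes to 12.5 kcal/mol at B3LYP-D3(BJ)/def2-SVP, 22.8 kcal/mol at B3LYP/6-31G(d), 12.4 kcal/mol at B3LYP-D3(BJ)/6-31G(d), 16.9 kcal/mol at B3LYP-D3(BJ)/def2-TZVP, 15.4 kcal/mol at M06-2X/6-31G(d) and 19.1 kcal/mol at M06-2X/def2-TZVP.

What does the ring closure give back at these levels? The level of the geometries yields a -43.3 kcal/mol reaction energy in electronic energy between the separate, relaxed molecules of the two sides at B3LYP-D3(BJ)/def2-SVP in the gas phase. The single points provide a -35.3 kcal/mol reaction energy in electronic energy between the separate, relaxed molecules of the two sides at B3LYP/6-31G(d)//B3LYP-D3(BJ)/def2-SVP in the gas phase and a -43.2 kcal/mol reaction energy in electronic energy between the separate, relaxed molecules of the two sides at B3LYP-D3(BJ)/6-31G(d)//B3LYP-D3(BJ)/def2-SVP in the gas phase. The next level has a -35.3 kcal/mol reaction energy in electronic energy between the separate, relaxed molecules of the two sides at B3LYP-D3(BJ)/def2-TZVP//B3LYP-D3(BJ)/def2-SVP in the gas phase. The remaining two levels come with a -48.1 kcal/mol reaction energy in electronic energy between the separate, relaxed molecules of the two sides at M06-2X/6-31G(d)//B3LYP-D3(BJ)/def2-SVP in the gas phase and a -41.1 kcal/mol reaction energy in electronic energy between the separate, relaxed molecules of the two sides at M06-2X/def2-TZVP//B3LYP-D3(BJ)/def2-SVP in the gas phase.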